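`Cl[C:4]([CH:3]=[CH2:8])=[CH2:1].O=C/[CH:2]=[CH:5]/C(F)(F)F`

The ring of atoms where the bonds change, for my own reference: C1, C4, C3, C8, C5, C2, six atoms, closing from C2 back onto C1. The reaction as drawn is `Cl[C:4]([CH:3]=[CH2:8])=[CH2:1].O=C/[CH:2]=[CH:5]/C(F)(F)F>>O=C[C@H:2]1[CH2:1][C:4](Cl)=[CH:3][CH2:8][C@@H:5]1C(F)(F)F`.

The step drawn here, read from left to right, is a Diels-Alder reaction.

The left side holds two molecules. The diene is `[CH2:8]=[CH:3][C:4](=[CH2:1])Cl`, a chain of four carbons with its double bonds at C4-C1 and C8-C3. C1 and C8 are its methylene ends, and the chlorine sits on the inner carbon C4. The dienophile is `O=C/[CH:2]=[CH:5]/C(F)(F)F`, with its double bond at C5-C2, drawn trans. The formyl group sits on C2 and the trifluoromethyl group on C5, and each of these two carbons carries one hydrogen.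

The right side holds one molecule, `O=C[C@H:2]1[CH2:1][C:4](Cl)=[CH:3][CH2:8][C@@H:5]1C(F)(F)F`, a six-membered carbon ring with the chlorine, formyl and trifluoromethyl groups on it. Two bonds are new there: C8-C5 forms, joining one diene end to the carbon with the trifluoromethyl group, and C1-C2 forms, joining the other end to the carbon with the formyl group. No bond breaks as drawn. C4-C1 drops to a single bond. C8-C3 drops to a single bond. C5-C2 drops to a single bond. C3-C4 rises to a double bond, and the chlorine now sits on that ring double bond. C2 and C5 are drawn as stereocentres in the product. The transition state is endo, with formyl as the reference group, and s-cis at that carbonyl.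

A reaction energy here is the product side's energy less the reactant side's, taken between the separate, relaxed molecules of the two sides; a single level serves throughout, B3LYP-D3(BJ)/def2-SVP in the gas phase, for geometries and harmonic frequencies too; throughout this class two molecules become one; 298.15 K, every species an ideal gas at 1 atm. For this step the calculation gives a reaction energy of -50.5 kcal/mol in electronic energy and of -30.8 kcal/mol in free energy: its correction is +19.7 kcal/mol. The entropy term alone comes to +15.7 kcal/mol: the product is one molecule where two moved and turned freely, and that motion is now vibration; beside the entropy term stands +4.0 kcal/mol of zero-point energy and thermal enthalpy. Over 22,021 computed steps of every class in which two molecules become one (up to 28 non-hydrogen atoms), the middle one of the corrections is +18.1 kcal/mol; four in five stay between +16.1 kcal/mol and +19.7 kcal/mol; so a step of no known class is estimated by its electronic reaction energy plus 18.1 kcal/mol, with 2.0 kcal/mol as the margin. That margin comes from the classes counted, most of them cycloadditions, and does not hold for every class: many steps that join two molecules add only about 15 kcal/mol. In this class by itself 4,078 steps are counted: a median correction of +18.9 kcal/mol, with four in five from +17.3 kcal/mol to +19.7 kcal/mol; the step told here stands at the upper end of that range. On a further step of the class the estimate of the reaction energy in free energy is its electronic reaction energy plus 18.9 kcal/mol, give or take 1.6 kcal/mol, as far as that range reaches from the median; such a margin covers the correction alone and says nothing of how accurate either reaction energy is. Worked on this step, the rule by the count of molecules gives -32.4 kcal/mol; computed: -30.8 kcal/mol; 1.6 kcal/mol apart, inside the count's margin of 2.0 kcal/mol. The class's rule on this step: -50.5 kcal/mol plus 18.9 kcal/mol gives -31.6 kcal/mol, 0.8 kcal/mol from the computed -30.8 kcal/mol, inside the class's margin of 1.6 kcal/mol; the nearer estimate is the class's.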